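I have this drawing of one step; how do I think it through without a computer?

Which two carbon atoms join, how far apart do they stand at the transition state, and how high is the barrier? Take the step as drawn: `c1c2c(=O)cc(C(N(C[CH:6]=[CH2:3])c3[c:5]cc(O)cc3)=O)oc2ccc1O>>[CH2:3]1[CH:6]CN(C(=O)c2oc3c(c(c2)=O)cc(O)cc3)c2ccc(O)c[c:5]12`. The change drawn is an attack of an aryl radical on an allyl group that closes a six-membered ring.

Now read the atoms. On the left, C5 is the aryl ring carbon that carries the unpaired electron, and it stands next to the ring carbon bonded to nitrogen. That nitrogen also bears the allyl group, whose methylene end is C3 and whose inner carbon is C6, and a carbonyl group tied to a fused ring system. A hydroxyl group sits on the aryl ring, para to the nitrogen.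

What has to change? One bond forms, C3-C5, and none is drawn as breaking. C3-C6, a double bond on the left, turns into a single bond on the right, and the product has its unpaired electron drawn on C6. Two questions stand open: how far has each of these bonds changed at the transition state, and what does reaching it cost?

Take the lengths. The drawn double bond shows C3-C6 at 1.32 Å at the reactant end. The forming bond shows a C3-C5 distance of 2.31 Å at the saddle, beside C3-C6 measuring 1.35 Å in the transition state. The closed ring carries C3-C5 at 1.51 Å at the product end of the path and a C3-C6 distance of 1.49 Å at the path's product end.

Now the cost. Barriers start from the reactant-side minimum, in gas-phase electronic energy. A neural network potential named OrbMol v2 provided energies and geometries. The calculation shows a barrier that comes to 5.5 kcal/mol. And where does the step finish? For the closed product it gives a reaction energy of -40.3 kcal/mol from start to end of the path. The path was traced from a single initial conformer. The potential mimics ωB97M-V in def2-TZVPD.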